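Start with what sits on the reacting atoms. The azide `C[Si](C)(C)[N:6]=[N+:1]=[N-:3]` has three nitrogens in a row: N6 carries the trimethylsilyl group, N1 is the middle atom with the formal positive charge, and N3 is the free end with the formal negative charge. The alkene `C/[CH:5]=[CH:8]/C#N` has a methyl group on C5 and a cyano group on C8, on opposite sides of the double bond. Both ends of the azide have to bond to both ends of the alkene, and the outcome is a ring of five atoms made of N6, N1, N3 and the two carbons.

The fork lies in the orientation. On the cyano-bearing carbon at terminal nitrogen path, N6-C5 forms and N3-C8 forms, which gives `C[C@@H:5]1[C@@H:8](C#N)[N:3]=[N:1][N:6]1[Si](C)(C)C`. On the cyano-bearing carbon at substituted nitrogen path, N6-C8 forms and N3-C5 forms, which gives `C[C@H:5]1[N:3]=[N:1][N:6]([Si](C)(C)C)[C@@H:8]1C#N`. In both products the bond between C5 and C8 is drawn single, the bond between N6 and N1 has also dropped from double to single, and the silyl group stays on N6. What changes is the neighbour of that silylated nitrogen: the methyl-bearing carbon in one ring, the cyano-bearing carbon in the other.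

From the structures alone, the forecaster reasoned that the filled orbital of the azide would interact with the empty orbital of the alkene. It mistakenly reasoned that the azide orbital should be largest on N3, when that filled orbital is largest on the substituted nitrogen, N6, and it reasoned that the alkene orbital should lean toward C5, the carbon remote from the cyano group. On that basis, the forecaster argued that pairing N3 with C5 would let negative charge building on C8 be steadied by the cyano group next to it. The reverse pairing was expected to push charge the wrong way. The forecaster thought that the size of the silyl group's neighbour would not discriminate, since methyl and cyano should ask for about the same room. The forecaster expected that the cyano-bearing carbon at substituted nitrogen path would have the lower barrier.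

Before any energy, the convention: the level is ωB97M-V/def2-TZVP//B3LYP-D3(BJ)/def2-SVP in the gas phase and the energies are given in electronic energy, unless something else is named; a barrier is counted from the separated molecules. On the barriers, the blind forecast that the cyano-bearing carbon at substituted nitrogen path would have the lower barrier does not hold: the barrier in electronic energy above the separated molecules at ωB97M-V/def2-TZVP//B3LYP-D3(BJ)/def2-SVP in the gas phase on the cyano-bearing carbon at terminal nitrogen path, 21.3 kcal/mol, and that on the cyano-bearing carbon at substituted nitrogen path, 21.5 kcal/mol, are about the same. As for the gap itself, the barrier in electronic energy above the separated molecules at ωB97M-V/def2-TZVP//B3LYP-D3(BJ)/def2-SVP in the gas phase of the cyano-bearing carbon at substituted nitrogen path and that of the cyano-bearing carbon at terminal nitrogen path lie 0.2 kcal/mol apart, which counts as about the same. At the level of the geometries, the barrier in electronic energy above the separated molecules at B3LYP-D3(BJ)/def2-SVP in the gas phase on the cyano-bearing carbon at terminal nitrogen path, 16.2 kcal/mol, and that on the cyano-bearing carbon at substituted nitrogen path, 15.5 kcal/mol, are about the same.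

The products come next, and here the reaction energy in electronic energy between the separate, relaxed molecules of the two sides at ωB97M-V/def2-TZVP//B3LYP-D3(BJ)/def2-SVP in the gas phase on the cyano-bearing carbon at terminal nitrogen path, -19.3 kcal/mol, is higher than that on the cyano-bearing carbon at substituted nitrogen path, -20.8 kcal/mol.

What do the two saddle points look like? In each one the reacting atoms form a ring of five atoms, and the transition state is central in both paths. For what follows, the bond orders are of Wiberg's kind, in the IAO basis and the charges are IAO charges, at B3LYP-D3(BJ)/def2-SVP. Across the fork, the two paths are about the same in the mean share of their change in bond order that the two forming bonds have made, the charge on N6 and the synchronicity, all at the transition state. The free end of the azide is one place where the orientations part: the charge on N3 at the transition state of the cyano-bearing carbon at terminal nitrogen path, -0.16 e, is more positive than that at the transition state of the cyano-bearing carbon at substituted nitrogen path, -0.20 e. The alkene carbons can be read path by path. The one saddle point shows a charge of -0.04 e on C5 at the transition state of the cyano-bearing carbon at terminal nitrogen path and a charge of -0.22 e on C8. The other carries a charge of -0.17 e on C8 at the transition state of the cyano-bearing carbon at substituted nitrogen path and a charge of -0.09 e on C5. For the choice of orientation, the cyano-bearing carbon at terminal nitrogen path and the cyano-bearing carbon at substituted nitrogen path lie too close to name a winner.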